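At the reactant end of the path stand the two partners of the reaction `[CH:2]#[N+:7][NH-:1].C[C@@H](C(F)(F)F)[CH:8]=[O:3]>>C[C@@H](C(F)(F)F)[C@@H:8]1[NH:1][N:7]=[CH:2][O:3]1`. As drawn, from left to right, this step is a 1,3-dipolar cycloaddition of a nitrile imine to a carbonyl group. In the nitrile imine, C2 carries one hydrogen and is triply bonded to N7, which bears the formal positive charge; N7 is singly bonded to N1, which carries one hydrogen and the formal negative charge. In the carbonyl partner, C8 carries one hydrogen and is doubly bonded to O3, and it is joined to a stereocentre that holds a methyl group and a trifluoromethyl group. The drawn product has a ring of five atoms, running C8, N1, N7, C2, O3 and back to C8, and it carries no formal charges. Two bonds form: C2-O3 joins the carbon end of the nitrile imine to the carbonyl oxygen, and N1-C8 joins its nitrogen end to the carbonyl carbon. O3-C8 drops to a single bond. C2-N7 is drawn triple in the reactant and double in the ring. The stereocentre of the side chain keeps its four neighbours as drawn, and C8 is a new stereocentre in the product.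

What follows is electronic energy at B3LYP-D3(BJ)/def2-SVP in the gas phase wherever nothing else is named, with each barrier counted from the complex of the two partners. The bond orders are of Wiberg's kind, in the IAO basis. Along the path the bonds change in one stage. The atoms to watch are those of the two forming bonds. For C2 with O3 and N1 with C8, at 25% of the stretch of the path in which the bonds change the electronic energy at B3LYP-D3(BJ)/def2-SVP in the gas phase is 7.8 kcal/mol above the complex of the two partners, with C2-O3 at 2.41 Å (bond order 0.08), N1-C8 at 2.31 Å (0.17). Where does the transition state lie? The transition state lies at 46% of the stretch of the path in which the bonds change. How high does it stand? The calculation gives a barrier of 10.8 kcal/mol in electronic energy above the complex of the two partners at B3LYP-D3(BJ)/def2-SVP in the gas phase. Beside it stands a barrier of 11.3 kcal/mol in electronic energy above the complex of the two partners at ωB97M-V/def2-TZVP//B3LYP-D3(BJ)/def2-SVP in the gas phase. How far have the two forming bonds come there? The two forming bonds have made 29% of their change in bond order at the transition state, on average: by that measure (under 40% early, over 60% late) it is early; where it lies on the way, in per cent of the stretch, is another measure. Then, for C2 with O3 and N1 with C8, at 75% of the stretch of the path in which the bonds change the electronic energy at B3LYP-D3(BJ)/def2-SVP in the gas phase is 6.4 kcal/mol below the complex of the two partners, with C2-O3 at 1.78 Å (bond order 0.67), N1-C8 at 1.79 Å (0.75). At 75% of that stretch the path is not yet at its end: the energy there lies 38.2 kcal/mol above the minimum at the product end of the path. The computed step has a -44.6 kcal/mol reaction energy in electronic energy between the minima at the two ends of the path at B3LYP-D3(BJ)/def2-SVP in the gas phase.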